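Look first at what sits on the reacting atoms, and keep the whole reaction in front of you: `Br[C:9]([CH:8]=[CH2:4])=[CH2:1].CC/[CH:6]=[N:7]/C>>CC[C@H:6]1[CH2:4][CH:8]=[C:9](Br)[CH2:1][N:7]1C`. In the diene you have a bromine on C9. C9 stands between the methylene end C1 and C8, and C8 carries the other methylene end, C4. In the imine, C6 bears an ethyl group and N7 bears a methyl group. What has to happen? C4-C6 forms and C1-N7 forms, and a six-membered ring closes. C6-N7 drops to a single bond, as do C4-C8 and C9-C1, while C8-C9 rises to a double bond.

As drawn, from left to right, this step is a hetero-Diels-Alder reaction of a diene with a heterodienophile.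

How high should the climb be? The forecaster reasoned that the imine is unactivated, with only a methyl on N7 and an ethyl on C6. The forecaster judged that the bromine would have a weak effect on the diene. The forecaster expected a barrier somewhat above that of the parent all-carbon case. And the energy of the step? The forecaster reasoned that two pi bonds would give way to two single bonds and that a ring would be gained, so the step should run downhill. It expected less release than in an all-carbon case, because the carbon-nitrogen pi bond consumed should be robust.

So how high is it? What follows is electronic energy at ωB97M-V/def2-TZVP on geometries from B3LYP-D3(BJ)/def2-SVP in the gas phase, with each barrier counted from the separated molecules, wherever nothing else is named. The calculation gives a 23.5 kcal/mol barrier above the separated molecules, in electronic energy at ωB97M-V/def2-TZVP//B3LYP-D3(BJ)/def2-SVP in the gas phase. On the height of that climb, the blind forecast of 27.0 kcal/mol for the barrier in electronic energy above the separated molecules at ωB97M-V/def2-TZVP//B3LYP-D3(BJ)/def2-SVP in the gas phase lies 3.5 kcal/mol over the calculated value.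

What do the vibrations do to this figure? You first meet a 25.5 kcal/mol barrier above the separated molecules, in electronic energy with zero-point energy at ωB97M-V/def2-TZVP//B3LYP-D3(BJ)/def2-SVP in the gas phase. Next comes a 24.9 kcal/mol barrier above the separated molecules, in enthalpy at ωB97M-V/def2-TZVP//B3LYP-D3(BJ)/def2-SVP in the gas phase. The free energy then brings a 38.6 kcal/mol barrier above the separated molecules, in free energy (harmonic, 1 atm) at ωB97M-V/def2-TZVP//B3LYP-D3(BJ)/def2-SVP in the gas phase. And the low modes? Their treatment yields a 39.2 kcal/mol barrier above the separated molecules, in free energy (low modes after Grimme, 1 atm) at ωB97M-V/def2-TZVP//B3LYP-D3(BJ)/def2-SVP in the gas phase.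

One choice remains for you here. The standard state says at what pressure or concentration every species is taken when a free energy is quoted, a gas at a fixed pressure or a dissolved species at a fixed molarity. Switching that choice yields a 36.8 kcal/mol barrier above the separated molecules, in free energy (harmonic, 1 M) at ωB97M-V/def2-TZVP//B3LYP-D3(BJ)/def2-SVP in the gas phase. With the low modes treated as before, you read a 37.3 kcal/mol barrier above the separated molecules, in free energy (low modes after Grimme, 1 M) at ωB97M-V/def2-TZVP//B3LYP-D3(BJ)/def2-SVP in the gas phase.

Now hold the structures still and change the method. Keeping the structures of the saddle point and of the minima on both sides as B3LYP-D3(BJ)/def2-SVP gave them, the barrier in electronic energy above the separated molecules in the gas phase is 17.6 kcal/mol at B3LYP-D3(BJ)/def2-SVP, 15.8 kcal/mol at PBE0-D3(BJ)/def2-SVP, 23.7 kcal/mol at ωB97X-D/def2-TZVP and 23.5 kcal/mol at ωB97M-V/def2-TZVP. Going from B3LYP-D3(BJ)/def2-SVP to PBE0-D3(BJ)/def2-SVP//B3LYP-D3(BJ)/def2-SVP, in electronic energy in the gas phase, lowers the barrier, counted from the separated molecules, by 1.8 kcal/mol. On the other side, going from B3LYP-D3(BJ)/def2-SVP to ωB97X-D/def2-TZVP//B3LYP-D3(BJ)/def2-SVP, in electronic energy in the gas phase, raises the barrier, counted from the separated molecules, by 6.1 kcal/mol.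

Where does the step lead? The path has a reaction energy of -33.5 kcal/mol between the minima at the two ends of the path, in electronic energy at ωB97M-V/def2-TZVP//B3LYP-D3(BJ)/def2-SVP in the gas phase. It also has a reaction energy of -33.1 kcal/mol between the minima at the two ends of the path, in electronic energy at B3LYP-D3(BJ)/def2-SVP in the gas phase. The two sides have a reaction energy of -34.1 kcal/mol between the separate, relaxed molecules of the two sides, in electronic energy at ωB97M-V/def2-TZVP//B3LYP-D3(BJ)/def2-SVP in the gas phase. The blind forecast of -34.0 kcal/mol for the reaction energy in electronic energy between the separate, relaxed molecules of the two sides at ωB97M-V/def2-TZVP//B3LYP-D3(BJ)/def2-SVP in the gas phase lies 0.1 kcal/mol over the calculated value and counts as a hit.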